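Start with what sits at the reacting atoms in the reaction on the board: `C[S@@:9]([CH2:5][C:7](Br)=[CH2:8])=[O:6]>>C[S:9][O:6][CH2:8][C:7](Br)=[CH2:5]`. What does S9 carry? It bears a methyl group with no label on it, a doubly bonded oxygen, O6, and the methylene carbon C5, and the drawing gives this sulfur a defined configuration. And what stands next to C5? You find C7, which carries the bromine and a double bond to the methylene end C8. Read from the sulfur, then, the chain runs C5, C7, C8: three carbons with the bromine on the middle one. The step drawn here, read from left to right, is a [2,3]-sigmatropic rearrangement of an allylic sulfoxide or selenoxide (the Mislow-Evans type).

Now you can go through the bonds between the labelled atoms. Which bond is new? C8-O6 forms, joining the oxygen to the carbon at the far end of the chain. Which bond is lost? C5-S9 breaks, so the sulfur parts from the carbon it held in the reactant. What of the other three bonds? C7-C5 rises to a double bond, C8-C7 drops to a single bond, and S9-O6 drops to a single bond. Do the bromine and the methyl group change places? The bromine stays on C7 and the methyl group stays on S9. In the product, `[CH2:5]=[C:7](Br)[CH2:8][O:6][S:9]C`, O6 links S9 to C8, and C5 is now the methylene end of the double bond, with no configuration drawn at sulfur. And at the saddle point? There the reacting atoms S9, O6, C8, C7 and C5 form a ring of five atoms.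

Barriers from the reactant at its lowest located minimum, in electronic energy, in the gas phase, on geometries optimised at B3LYP-D3(BJ)/def2-SVP. This step's barrier reads 13.8 kcal/mol at B3LYP-D3(BJ)/def2-SVP and 26.6 kcal/mol at ωB97M-V/def2-TZVP, a move by +12.8 kcal/mol. For that change the class's median is +12.1 kcal/mol over 114 steps computed alike; eight of ten lie between +7.4 kcal/mol and +13.5 kcal/mol; this step lies inside that span. What to allow for on a next step of this class computed alike: 4.7 kcal/mol around the barrier at B3LYP-D3(BJ)/def2-SVP with the class's median added, as in eight of ten or more of these steps. For this step too the sum came within the allowance: 25.9 kcal/mol, 0.7 kcal/mol from its barrier at ωB97M-V/def2-TZVP; with nothing added the two barriers lie 12.8 kcal/mol apart; this step is itself among the 114 steps counted.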